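`C/[N:7]=[CH:8]/[O:3][C:5](=O)C(F)(F)F>>C[N:7]([CH:8]=[O:3])[C:5](=O)C(F)(F)F`

`C/[N:7]=[CH:8]/[O:3][CH:5]=O>>C[N:7]([CH:8]=[O:3])[CH:5]=O`

Each of the two reactions drawn here, read from left to right, is a Mumm rearrangement.

One group separates the two structures: the trifluoromethyl member carries a trifluoromethyl group on C5, where the hydrogen member carries a hydrogen atom. The rest of the two reactants is drawn alike. In each, C5 is a carbonyl carbon attached through O3 to C8. C8 bears one hydrogen atom, is single-bonded to O3 and double-bonded to N7, and N7 carries a methyl group. The reacting atoms thus lie along a chain that runs from C5 through O3 and C8 to N7.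

In both reactions the acyl unit passes from oxygen to nitrogen: the N7-C5 bond forms and the O3-C5 bond breaks. The C8-N7 bond drops to a single bond, and the C8-O3 bond rises to a double bond. The changed group stands directly on C5, the atom that gains one bond and loses another.

Both products are imides, with N7 bonded to three carbons: the methyl carbon, C8 and C5. The trifluoromethyl member ends with a methyl, a formyl and a trifluoroacetyl group on nitrogen, the hydrogen member with a methyl and two formyl groups.

No lower barrier is named where the two lie within 1.0 kcal/mol; for either member a barrier is the height above the reactant at its lowest located minimum; each structure is the one optimised at B3LYP-D3(BJ)/def2-SVP, whatever the level of its energy; the kind of energy and the medium stay the same throughout: electronic energy, in the gas phase.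

At B3LYP/def2-SVP the barrier is 17.0 kcal/mol for the trifluoromethyl member and 23.0 kcal/mol for the hydrogen member; the gap is 6.0 kcal/mol, and the lower barrier is the trifluoromethyl member's.

The trifluoromethyl member's barrier stands at 15.9 kcal/mol and the hydrogen member's at 22.8 kcal/mol at B3LYP-D3(BJ)/def2-SVP: the two lie 6.9 kcal/mol apart, and the trifluoromethyl member has the lower barrier.

Between B3LYP/def2-SVP and B3LYP-D3(BJ)/def2-SVP the two barriers move by -1.1 kcal/mol (the trifluoromethyl member) and -0.2 kcal/mol (the hydrogen member); the gap, the hydrogen member's barrier less the trifluoromethyl member's, goes from +6.0 kcal/mol to +6.9 kcal/mol: a move of 0.9 kcal/mol.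

With 141 pairs of 117 reactions of this class counted, a barrier's move has a median size of 1.3 kcal/mol, a gap's move one of 0.6 kcal/mol, and eight of ten gaps move by no more than 1.3 kcal/mol; of the 96 pairs whose gap is called at B3LYP/def2-SVP, the order at B3LYP-D3(BJ)/def2-SVP is the same in 71, the reverse in none and too close to call in 25; this pair is one of those counted.

If a further pair of this class is in question, the estimate of the gap at B3LYP-D3(BJ)/def2-SVP is the gap at B3LYP/def2-SVP, to within 1.3 kcal/mol in eight cases of ten; the barriers themselves move at least twice as far: 1.3 kcal/mol in the median against 0.6 kcal/mol; how true either level is lies outside these numbers.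

Worked on this pair: a move of 0.9 kcal/mol, within the allowance of 1.3 kcal/mol; the order of the two holds, with the trifluoromethyl member the lower at B3LYP/def2-SVP as at B3LYP-D3(BJ)/def2-SVP.

How often such an estimate holds was counted on some computed cases of the class; for further cases it may hold less often.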